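Look at the board with me: `CC(=O)N[CH2:3][CH2:7][N+:4](C)(C)[O-:8]>>CC(=O)N[CH:3]=[CH2:7].C[N:4](C)[OH:8]`. What sits at the reacting atoms on the left? C3 carries H3 and the nitrogen of an acetamide group, and its neighbour C7 carries N4. N4 bears a formal plus charge, and O8, bonded to it, bears a formal minus charge. Between C3 and O8 you count two atoms along the chain, C7 and N4.

As drawn, from left to right, this step is a Cope elimination.

How many molecules do you have on each side? On the left there is one, `CC(=O)N[CH2:3][CH2:7][N+:4](C)(C)[O-:8]`, with both formal charges inside it and none overall. On the right there are two. The first, `[CH2:7]=[CH:3]NC(C)=O`, has the acetamide nitrogen bonded to a vinyl group whose two carbon atoms are C3 and C7. The second, `C[N:4](C)[OH:8]`, is a hydroxylamine with two methyl groups on N4, and it carries no formal charge at all.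

Which bonds are new, and which are gone? H3-O8 forms, and that new bond gives the hydroxylamine its hydroxyl group. The H3-C3 bond breaks. The C7-N4 bond breaks too, and this is the bond that joins the two halves of the left-hand molecule. C3-C7 rises to a double bond.

Throughout this class one molecule becomes two; a single level serves throughout, B3LYP-D3(BJ)/def2-SVP in the gas phase, for geometries and harmonic frequencies too; the two reaction energies told here are taken between the separate, relaxed molecules of the two sides, as the product side's energy less the reactant side's; each species counts as an ideal gas at 1 atm, 298.15 K. For this step the calculation gives a reaction energy of 8.2 kcal/mol in electronic energy and of -8.4 kcal/mol in free energy: its correction is -16.6 kcal/mol. The entropy term alone comes to -13.6 kcal/mol: two molecules move and turn freely where one did, and what was vibration is now free motion; the rest of the correction, -3.0 kcal/mol, is zero-point energy and thermal enthalpy. Leaving the class aside and counting all 8,144 computed steps in which one molecule becomes two, none larger than 24 non-hydrogen atoms, around a median of -15.1 kcal/mol, four in five of the corrections lie from -17.1 kcal/mol to -13.3 kcal/mol; so a step of no known class is estimated by its electronic reaction energy less 15.1 kcal/mol, with 2.0 kcal/mol as the margin. The margin is too narrow for some kinds of splitting, though, which take off about 18 kcal/mol. Within the class, over 66 counted steps, the correction has its median at -17.1 kcal/mol; -18.4 kcal/mol to -16.2 kcal/mol holds four of five; this step's own correction lies inside that range. The class's rule gives a further step's reaction energy in free energy as its electronic reaction energy less 17.1 kcal/mol, give or take 1.3 kcal/mol (how far that range reaches from its median); the two margins come from how far the corrections scatter; the error of the level itself is in neither. Here the rule by the count of molecules yields -6.9 kcal/mol and the calculation -8.4 kcal/mol: a gap of 1.5 kcal/mol, inside that rule's margin of 2.0 kcal/mol. The class's rule yields 8.2 kcal/mol less 17.1 kcal/mol, that is -8.9 kcal/mol, and leaves 0.5 kcal/mol to the computed -8.4 kcal/mol: inside the class's margin of 1.3 kcal/mol; here the class's rule comes nearer.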